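We stand at the board with what the forecaster had: the structures, the bonds that change, the level and the medium. It saw no number from the calculation. Here is the step as drawn: `c1(ccc2c(c1)OCCCCO2)CN[c:2]1[cH:4][c:7]2c(ncnc2Nc2cccc(Br)c2)cc1.[CH3:1]>>n1cnc2[c:7]([C@@H:4]([C:2](NCc3cc4OCCCCOc4cc3)C=C2)[CH3:1])c1Nc1cc(ccc1)Br`.

The drawing shows an attack of a small carbon radical at a ring carbon of a six-membered aromatic ring.

Let us read the labels. C4 is the ring carbon bearing one hydrogen. C2, next to it, carries the nitrogen of the side chain, and C7, on its other side, is shared by the two rings. The methyl radical carbon is C1. One bond forms, C4-C1, and in the product C4 carries the methyl group and its hydrogen. The drawn product has its radical centre at C2.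

From these structures one would expect the ring under attack to give up its aromatic character, while the pyrimidine ring should stay intact. The forecaster reasoned that the new radical would spread over C2 and into the neighbouring unsaturated atoms, with the amino nitrogen adding stabilisation. The forecaster thought the position was like the alpha position of naphthalene. It reasoned that the addition should be exothermic and somewhat easier than addition to benzene. It expected only a small penalty from the groups around C4, since a small methyl radical should come in from above the ring. Long-range attraction between the methyl radical and the large substrate should lower the energy a little. The forecaster concluded that the transition state should be early, with C4-C1 long there.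

Now we turn to the calculation. For what comes next, values are gas-phase electronic energy, measured from the isolated molecules. The neural network potential OrbMol v2 supplied both geometries and energies.

Next comes a reaction energy that comes to -25.5 kcal/mol between the separated, relaxed molecules of the two sides. For the climb to the saddle point we have a barrier that comes to 5.5 kcal/mol, and the blind forecast of 7.0 kcal/mol for the barrier came out 1.5 kcal/mol too high. The path began from one initial conformer.

What about the ring around C4? In the drawn product, C2-C4 and C4-C7 are both single bonds. On the C2 side we have C2-C4 at 1.38 Å at the start of the path, C2-C4 at 1.40 Å at the saddle point and C2-C4 at 1.50 Å at the product end. The C7 side shows C4-C7 at 1.41 Å at the reactant end, C4-C7 at 1.43 Å in the transition structure and C4-C7 at 1.50 Å at the product end.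

Now the new bond itself. The calculation shows C4-C1 of length 1.55 Å at the product end. Beside it stands C4-C1 at 2.26 Å at the saddle point, and the forecast of 2.32 Å for C4-C1 turned out 0.06 Å too long. The potential imitates ωB97M-V in def2-TZVPD. A shift fitted to DFT on similar steps raised the energy of the separated reactants by four tenths of a kcal/mol.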